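`C[C@@:2]1(c2ccc(Cl)cc2)[CH2:7][C:3](=O)[O:1]1>>C[C:2](c1ccc(Cl)cc1)=[CH2:7].O=[C:3]=[O:1]`

`CCC[C@@:2]1(C)[CH2:7][C:3](=O)[O:1]1>>CCC[C:2](C)=[CH2:7].O=[C:3]=[O:1]`

Taken from left to right as drawn, the one reaction is a loss of carbon dioxide from a beta-lactone ([2+2] cycloreversion to an alkene) and so is the other.

Both reactions start from one molecule, a beta-lactone with a four-membered ring, and both end in two molecules, an alkene and carbon dioxide. On the left-hand side the ring runs C2, C7, C3, O1 and back to C2, with a carbonyl oxygen on C3 and a methyl group on C2. On the right-hand side C2 and C7 belong to the alkene, and C3 and O1 belong to the carbon dioxide. Two bonds of the ring break, C7-C3 and C2-O1, in both members alike. C7-C2, a single bond in the ring, rises to a double bond, with C7 as the methylene end of the alkene. O1-C3, also single in the ring, rises to a double bond in the carbon dioxide. The one group that is changed stands on C2, an atom whose bonds change. In the 4-chlorophenyl member it is a 4-chlorophenyl ring, joined to C2 through a ring carbon, with the chlorine further off at the opposite end of that ring. In the propyl member it is a straight propyl chain, joined to C2 through its end carbon. On the right-hand side the group stands on the same atom, now an alkene carbon.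

Only the kind of energy changes; level and medium stay B3LYP-D3(BJ)/def2-SVP and the gas phase; lower means further towards the negative; at 1.0 kcal/mol or less apart, two reaction energies are too close to call; a reaction energy is, for both members, the difference between the separate, relaxed molecules of the two sides, left-hand side subtracted from right-hand side; reactants and products keep the structures optimised at B3LYP-D3(BJ)/def2-SVP, where their harmonic frequencies are computed as well; free energy is meant at 298.15 K, with each molecule as an ideal gas at 1 atm; two product molecules have more free motion than the one reactant had, and only the free energy counts that gain of entropy.

In electronic energy the 4-chlorophenyl member shows a reaction energy of -8.7 kcal/mol, the propyl member one of -6.1 kcal/mol; the two differ by 2.6 kcal/mol, with the 4-chlorophenyl member the lower.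

The 4-chlorophenyl member's reaction energy in free energy amounts to -22.0 kcal/mol, the propyl member's to -20.1 kcal/mol: a difference of 1.9 kcal/mol, and the 4-chlorophenyl member lies lower.

On paper, the propyl member's reaction forwards and the 4-chlorophenyl member's backwards add up to an exchange, whose energy is the propyl member's reaction energy less the 4-chlorophenyl member's.

Between electronic energy and free energy the shifts in reaction energy are -13.3 kcal/mol for the 4-chlorophenyl member, -14.0 kcal/mol for the propyl member; the difference reads +2.6 kcal/mol in electronic energy and +1.9 kcal/mol in free energy and so changes by 0.7 kcal/mol.

For this class the count runs over 196 pairs, which draw on 106 reactions: by size, reaction energies shift by 13.7 kcal/mol in the median and differences change by 0.4 kcal/mol; eight in ten differences change by no more than 0.7 kcal/mol; of 140 pairs with a lower member in electronic energy, that member is still the lower in free energy in 133, the other one in none, and the call is too close in 7; that count includes this pair.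

On a further pair from this class, the difference in electronic energy is kept as the estimate in free energy, with 0.7 kcal/mol either way covering eight cases out of ten; of the 140 ranked pairs the ranking survives in 133; for a single reaction energy the median shift is 13.7 kcal/mol, two times the difference's 0.4 kcal/mol or more; the accuracy of the harmonic treatment is not what these counts test.

For this pair the rule is off by 0.7 kcal/mol, a miss within the 0.7 kcal/mol that covers eight pairs in ten; and the 4-chlorophenyl member keeps the lower reaction energy from electronic energy to free energy.

How often such an estimate holds was counted on some computed cases of the class; for further cases it may hold less often.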